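Which bonds have to be made and broken in `C/[N:6]=[N+:2](\C)[N-:1]C(=O)C(F)(F)F.CO[C:9](C)=[CH2:8]>>CO[C@@:9]1(C)[N:1](C(=O)C(F)(F)F)[N:2](C)[N:6](C)[CH2:8]1`, and what barrier does this step have?

As drawn, from left to right, this step is a 1,3-dipolar cycloaddition of an azimine to an alkene.

N6-C8 and N1-C9 have to be made. No bond is drawn as broken outright, but N6-N2 drops to a single bond and C8-C9 drops to a single bond.

Start with the azimine `C/[N:6]=[N+:2](\C)[N-:1]C(=O)C(F)(F)F`, an open chain of three nitrogen atoms: N6, N2 and N1. N6 bears a methyl group and is joined by the double bond to N2. N2, the middle atom, bears a second methyl group and the formal positive charge. N1, at the other end of the chain, bears the formal negative charge and a trifluoroacetyl group, whose carbonyl carbon is bonded directly to N1.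

The alkene `[CH2:8]=[C:9](C)OC` has two unlike ends. C8 is a methylene end with two hydrogens. C9 carries a methoxy group, joined through its oxygen, and a methyl group.

In the product `CO[C@:9]1(C)[CH2:8][N:6](C)[N:2](C)[N:1]1C(=O)C(F)(F)F` a new five-membered ring closes through N1, N2, N6, C8 and C9, and the formal charges are gone. Each of the three nitrogens now has three single bonds. C9 now bears N1, C8, the methoxy group and the methyl group, and it is a stereocentre as drawn.

The two barriers told here count from the separated molecules; in this class two molecules meet at the saddle point; all at B3LYP-D3(BJ)/def2-SVP in the gas phase, the geometries and harmonic frequencies too.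

The zero-point energy is the vibrational energy left at absolute zero; the saddle point's share less the starting point's is added to the electronic barrier.

A correction of +1.1 kcal/mol leads from this step's barrier of 4.1 kcal/mol in electronic energy to 5.2 kcal/mol with zero-point energy.

198 steps of the class are counted: their median correction is +1.6 kcal/mol, and four of five run from +1.2 kcal/mol to +2.0 kcal/mol; this step's correction lies under that range.

A margin of 0.4 kcal/mol around the electronic barrier plus 1.6 kcal/mol took in at least four in five of these steps: keep it for a further step.

The rule's answer for this step is 5.7 kcal/mol, the calculated barrier 5.2 kcal/mol; they part by 0.5 kcal/mol: outside the margin. B3LYP-D3(BJ)/def2-SVP puts this step's electronic barrier too low: on the same geometries ωB97M-V/def2-TZVP gives 13.0 kcal/mol.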